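Look at the two reactants as drawn before you think about any energy. The methyl member is `C[C:8](C(=O)C[CH:4]=O)=[O:3]`, the hydroxy member is `O=C(C[CH:4]=O)[C:8](O)=[O:3]`. In both, C4 is an aldehyde carbon that bears H4, and a methylene group and a further keto carbon link it to C8. C8 is doubly bonded to O3. What differs? Only the group on C8: a methyl group in one reactant, a hydroxy group in the other. The change sits directly on a reacting atom.

Which bonds must change? C4-H4 breaks and C8-H4 forms. C4-O3 forms as well, which closes a ring of five atoms in the products `C[CH:8]1[O:3][C:4](=O)CC1=O` and `O=[C:4]1CC(=O)[CH:8](O)[O:3]1`. C8-O3 drops to a single bond. The reacting atoms H4, C4, O3 and C8 make up a ring of four atoms at the saddle point.

What would you expect from the structures alone? The forecaster reasoned that the barrier depends on how willingly C8 takes up H4 as a hydride and on how readily O3 gives up its double bond. It reasoned that a hydroxy group feeds electron density into the carbonyl group at C8, so that this carbon should accept a hydride less readily. A methyl group was thought to donate only weakly, which should leave C8 strongly electrophilic. The forecaster argued that the product of the hydroxy member would be the less comfortable one, and that part of this cost should appear at the saddle point. It concluded that the methyl member should have the lower barrier, by a moderate margin.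

Now you need energies, and a convention for them: the level is B3LYP-D3/TZVP in the gas phase and the energies are given in electronic energy, unless something else is named; a barrier is counted from the reactant as the data set optimised it on its own. The energies are the RGD1 data set's own, at B3LYP-D3/TZVP; the set assigned each saddle point to its reaction with a trained classifier and reports no path followed from any of them at a DFT level; bond orders and charges are ours, at B3LYP-D3(BJ)/def2-SVP on the data set's geometries. The calculation gives this for the pair: the barrier in electronic energy at B3LYP-D3/TZVP in the gas phase (above the reactant as the data set optimised it on its own) of the hydroxy member lies 3.8 kcal/mol above that of the methyl member. On which member lies below the other: the blind forecast that the methyl member would have the lower barrier holds: the barrier in electronic energy at B3LYP-D3/TZVP in the gas phase (above the reactant as the data set optimised it on its own) for the hydroxy member, 64.2 kcal/mol, is higher than that for the methyl member, 60.4 kcal/mol. On the size of the gap: the blind forecast of 5.0 kcal/mol for the gap by which the methyl member would lie below the other, both barriers taken in electronic energy at B3LYP-D3/TZVP in the gas phase (above the reactant as the data set optimised it on its own), came out 1.2 kcal/mol too large, which counts as a hit.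

Where does each reaction come out in energy? The calculation finds that the reaction energy in electronic energy at B3LYP-D3/TZVP in the gas phase (between the molecules of the two sides, each as the data set optimised it on its own) for the hydroxy member, -1.1 kcal/mol, is higher than that for the methyl member, -17.3 kcal/mol.

Now set the two saddle points side by side. A word on definitions: bond orders are Wiberg bond orders in the IAO basis and charges are IAO charges, at B3LYP-D3(BJ)/def2-SVP on the data set's geometries. The varied group stands on C8. The bond to ask about next is C8-H4, and the calculation finds that C8-H4 at the transition state of the hydroxy member, 1.32 Å, is shorter than that bond at the transition state of the methyl member, 1.36 Å. What charge sits on C8 itself? Here the charge on C8 at the transition state of the hydroxy member, 0.37 e, is more positive than that at the transition state of the methyl member, 0.23 e. For its neighbour O3, the charge on O3 at the transition state of the hydroxy member, -0.57 e, is more negative than that at the transition state of the methyl member, -0.54 e. For the rest of the four-membered ring, the two members are about the same in the C4-O3 distance, the charge on H4 and the charge on C4, all at the transition state.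

How far has each bond come? In the methyl member, at the transition state of the methyl member, C4-O3 is less advanced than C8-H4, and at the transition state of the methyl member, C4-H4 is further along than C4-O3. In the hydroxy member, C8-H4 is further along than C4-O3 at the transition state of the hydroxy member, and C4-H4 is further along than C4-O3 at the transition state of the hydroxy member. On the position of the saddle point, the transition state is central in both members.

That leaves the breaking bond, where the calculation finds that C4-H4 at the transition state of the hydroxy member, 1.62 Å, is longer than that bond at the transition state of the methyl member, 1.56 Å. Does the C4-H4 distance go along with the barrier in this pair? In this pair the lower barrier in electronic energy at B3LYP-D3/TZVP in the gas phase goes with the shorter C4-H4 distance at the transition state.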